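Good morning, and start with what is drawn: `CS[CH:3]=[C:7]=O.CC(C)(C)OC[CH:9]=[O:5]>>CS[C@H:3]1[C:7](=O)[O:5][C@H:9]1COC(C)(C)C`. On the left, C3 carries a hydrogen and a methylsulfanyl group, and it is double-bonded to C7, which also bears a doubly bonded oxygen. In the partner, C9 is an aldehyde carbon: it carries a hydrogen and a tert-butoxymethyl group, and it is double-bonded to O5. What has to change? C3-C9 forms, and C7-O5 forms. C3-C7 drops to a single bond, and C9-O5 drops to a single bond. The product is drawn with a four-membered ring. The step drawn here, read from left to right, is a [2+2] cycloaddition of a ketene with a carbonyl compound to a beta-lactone.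

Now our questions for today. How high is the barrier of this step? And when you say "the barrier", which number do you mean: what changes with the kind of energy, and what changes with the level of theory?

You need a convention to begin with: barriers are counted from the separated molecules; unless something else is named they are given in electronic energy, in the gas phase, at ωB97M-V/def2-TZVP//B3LYP-D3(BJ)/def2-SVP. On that convention the calculation finds a 20.5 kcal/mol barrier in electronic energy above the separated molecules at ωB97M-V/def2-TZVP//B3LYP-D3(BJ)/def2-SVP in the gas phase.

Now walk through the kinds of energy. Take in the zero-point energy, and the saddle point has a 22.1 kcal/mol barrier in electronic energy with zero-point energy above the separated molecules at ωB97M-V/def2-TZVP//B3LYP-D3(BJ)/def2-SVP in the gas phase. What is the next kind? The enthalpy of activation is the difference in enthalpy between the saddle point and the separated molecules, with zero-point and thermal energy and the pressure-volume work included. Here the step shows a 21.5 kcal/mol barrier in enthalpy above the separated molecules at ωB97M-V/def2-TZVP//B3LYP-D3(BJ)/def2-SVP in the gas phase. And free energy? The same saddle point now comes with a 35.5 kcal/mol barrier in free energy (harmonic, 1 atm) above the separated molecules at ωB97M-V/def2-TZVP//B3LYP-D3(BJ)/def2-SVP in the gas phase. Treat the low modes another way, and you get a 36.2 kcal/mol barrier in free energy (low modes after Grimme, 1 atm) above the separated molecules at ωB97M-V/def2-TZVP//B3LYP-D3(BJ)/def2-SVP in the gas phase. What about the standard state? Change it, and the computed value is a 33.6 kcal/mol barrier in free energy (harmonic, 1 M) above the separated molecules at ωB97M-V/def2-TZVP//B3LYP-D3(BJ)/def2-SVP in the gas phase. Apply both changes, and the step has a 34.3 kcal/mol barrier in free energy (low modes after Grimme, 1 M) above the separated molecules at ωB97M-V/def2-TZVP//B3LYP-D3(BJ)/def2-SVP in the gas phase.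

Next, keep the geometries and vary the level. On the geometries optimised at B3LYP-D3(BJ)/def2-SVP, the saddle point's and those of the minima on both sides, the barrier in electronic energy above the separated molecules in the gas phase comes to 14.9 kcal/mol at B3LYP-D3(BJ)/def2-SVP, 18.1 kcal/mol at M06-2X/6-31G(d), 13.5 kcal/mol at PBE0-D3(BJ)/def2-SVP, 22.7 kcal/mol at ωB97X-D/def2-TZVP and 20.5 kcal/mol at ωB97M-V/def2-TZVP. How does each level compare with the one that gave the geometries? Going from B3LYP-D3(BJ)/def2-SVP to M06-2X/6-31G(d)//B3LYP-D3(BJ)/def2-SVP, in electronic energy in the gas phase, raises the barrier, counted from the separated molecules, by 3.2 kcal/mol. Turn to the next level, and going from B3LYP-D3(BJ)/def2-SVP to PBE0-D3(BJ)/def2-SVP//B3LYP-D3(BJ)/def2-SVP, in electronic energy in the gas phase, lowers the barrier, counted from the separated molecules, by 1.4 kcal/mol. For the last comparison, going from B3LYP-D3(BJ)/def2-SVP to ωB97X-D/def2-TZVP//B3LYP-D3(BJ)/def2-SVP, in electronic energy in the gas phase, raises the barrier, counted from the separated molecules, by 7.8 kcal/mol.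

Where does the step lead? The path has a reaction energy in electronic energy between the minima at the two ends of the path at B3LYP-D3(BJ)/def2-SVP in the gas phase that comes to -26.7 kcal/mol. It likewise has a reaction energy in electronic energy between the minima at the two ends of the path at ωB97M-V/def2-TZVP//B3LYP-D3(BJ)/def2-SVP in the gas phase that comes to -28.4 kcal/mol.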